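Start with the bonds, and with the step that carries them: `CN(Cc1cccc(F)c1)[C@H]1[C@H]2[C@@H]3C[C@H]4[C@H]5[C@@H]3[C@@H]1[C@H]5[C:8](=[O:6])[C@H]42.[FeH2:3]<-1<-2(<-[NH:4](CC[P:7]1(C)C)CC[P:2]2(C)C)<-[C-]#[O+]>>CN(Cc1cccc(F)c1)[C@H]1[C@H]2[C@@H]3C[C@H]4[C@H]5[C@@H]3[C@@H]1[C@H]5[C@@H:8]([O-:6])[C@H]42.[FeH+:3]<-1<-2(<-[P:2](C)(CC[NH:4]1CC[P:7]2(C)C)C)<-[C-]#[O+]`. By the drawing, C8-H3a forms while Fe3-H3a breaks. The step is the shift of a hydride from a pincer complex of iron to a carbonyl group, as far as the ion pair. What sits on the metal? The ligands of Fe3 at the start include carbon monoxide and an amine pincer with two dimethylphosphino arms. You also read H3a and H3b on Fe3, with P2, P7 and N4 joined to it as well, and H4 on N4. The partner has O6 on C8 as a carbonyl group, set in a cage of fused carbon rings that also carries a tertiary amine with a fluorobenzyl group. Energies and structures stem from the neural network potential OrbMol v2. Now for what the drawing leaves open. How do the partners meet? At the start the two drawn molecules lie together as a single complex. Which spin state do you take? All three points were computed with paired spins, as a singlet. Where does the step stop? The step ends at an ion pair, in which O6 is held by H4 on N4. The drawn end puts a negative charge on O6 and a positive charge on Fe3, with H3b still on Fe3. And where is H3a once it reaches C8? At the end H3a still bridges to Fe3, though the drawing shows no bond. What can you say of the shape at the two minima? No bond lengths are given for the start and the end, as too few were checked. Turn then to the saddle point, and take the moving hydrogen first. At the transition state C8-H3a measures 1.67 Å, and at the saddle point Fe3-H3a measures 1.66 Å. Now look at the carbonyl group and the amine hydrogen. O6-C8 is 1.24 Å in the transition state, and O6···H4 is 1.76 Å in the transition state. N4-H4 is 1.03 Å at the saddle. Around the metal, the pincer and the remaining hydride complete the picture. Fe3-N4 reads 2.07 Å in the transition structure, and at the transition state Fe3-H3b reads 1.54 Å. Fe3-P2 is 2.18 Å at the transition state, and Fe3-P7 stands at 2.18 Å in the transition state. What about the energies? OrbMol v2 was fitted to ωB97M-V/def2-TZVPD, and a small network taught at this level on like steps corrected its electronic energies. Electronic energies contain no zero-point energy, and a hydrogen moves in this step. Barriers count from the starting minimum, as gas-phase electronic energy. From the reactant form you face a climb of 6.1 kcal/mol to the saddle point. Just one starting arrangement and conformer of the partners was followed. And where does the path finish? The second minimum sits 1.8 kcal/mol above the first, and from there you meet a barrier of 4.3 kcal/mol for the way back.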